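Which bonds are made in `C[N-:2][N+:8]#[C:1]C(F)(F)F.CO[C:9]#[CH:4]>>CO[c:9]1[n:2](C)[n:8][c:1](C(F)(F)F)[cH:4]1`, and what is its barrier in two kinds of calculation?

Two bonds have to be made, C1-C4 and N2-C9, and no bond has to be broken outright. As drawn, from left to right, this step is a 1,3-dipolar cycloaddition of a nitrile imine to an alkyne. The nitrile imine `C[N-:2][N+:8]#[C:1]C(F)(F)F` is a chain of three atoms: C1 bears the trifluoromethyl group and is joined to N8 by a triple bond, N8 carries the positive formal charge, and N2 carries the negative formal charge and the methyl group. The alkyne `CO[C:9]#[CH:4]` has its triple bond between C9, which bears the methoxy group, and C4, which bears one hydrogen. The product `CO[c:9]1[n:2](C)[n:8][c:1](C(F)(F)F)[cH:4]1` is a neutral five-membered ring closed by the two new bonds, and the formal charges on N8 and N2 are gone.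

Counted from the separated molecules: electronic energies, gas phase, geometries from B3LYP-D3(BJ)/def2-SVP throughout. At B3LYP-D3(BJ)/def2-SVP this step's barrier is 3.8 kcal/mol, at B3LYP-D3(BJ)/def2-TZVP 6.8 kcal/mol: a move by +3.0 kcal/mol. That move has a median of +2.5 kcal/mol in its class (112 steps computed alike) and runs from +2.0 kcal/mol to +3.6 kcal/mol in eight of ten: this step lies inside that span. For a next step of this class computed alike, add the class's median to its barrier at B3LYP-D3(BJ)/def2-SVP and allow 1.1 kcal/mol either way for the barrier at B3LYP-D3(BJ)/def2-TZVP: it held in eight of ten or more of these steps. With nothing added this step's barriers at B3LYP-D3(BJ)/def2-SVP and at B3LYP-D3(BJ)/def2-TZVP lie 3.0 kcal/mol apart; once the median is added the distance is 0.5 kcal/mol (the sum: 6.3 kcal/mol): within the allowance. The 112 steps counted include this step.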